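`C[N+:3](C)([O-:5])[CH2:4][CH2:9]CCl>>C[N:3](C)[OH:5].ClC[CH:9]=[CH2:4]`

`C[N+:3](C)([O-:5])[CH2:4][CH2:9]C(F)(F)F>>C[N:3](C)[OH:5].FC(F)(F)[CH:9]=[CH2:4]`

As drawn, from left to right, either reaction is a Cope elimination.

The single change lies at the end of the chain on N3: the 3-chloropropyl member carries a chloromethyl group on C9, and the 3,3,3-trifluoropropyl member carries a trifluoromethyl group there. Each reactant is a tertiary amine oxide. N3 bears two methyl groups, the oxygen O5 and a chain running through C4 to C9; it has the formal positive charge, and O5 the formal negative charge. C9 carries the hydrogen H9, and C4 is the methylene bonded to N3. In both members H9-O5 forms, and H9-C9 and C4-N3 break. C9-C4, single in the reactant, rises to a double bond. The varied group is bonded directly to C9, an atom that loses a bond; neither C4 nor N3 bears it. The chlorine of the one group and the three fluorines of the other stand on the carbon attached to C9. Both members give dimethylhydroxylamine, with the former H9 on O5 and a neutral N3. Beside that product, the 3-chloropropyl member gives allyl chloride, and the 3,3,3-trifluoropropyl member gives the terminal alkene with its trifluoromethyl group on C9.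

At 1.0 kcal/mol or less a gap counts as too close to call; both kinds of energy are computed on one set of geometries, optimised at B3LYP-D3(BJ)/def2-SVP, with the harmonic frequencies from there; the two barriers have the same kind of zero: the reactant at its lowest located minimum; all barriers here come from one level, B3LYP-D3(BJ)/def2-SVP, in the gas phase; for the free energies every molecule counts as an ideal gas at 1 atm and 298.15 K.

The 3-chloropropyl member comes to a barrier of 19.0 kcal/mol in electronic energy, the 3,3,3-trifluoropropyl member to one of 14.6 kcal/mol; the 3,3,3-trifluoropropyl member's is the lower by 4.4 kcal/mol.

In free energy the calculation gives 13.4 kcal/mol for the 3-chloropropyl member and 10.9 kcal/mol for the 3,3,3-trifluoropropyl member; between the two lies a gap of 2.5 kcal/mol, the 3,3,3-trifluoropropyl member being the lower.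

The change from electronic energy to free energy moves the 3-chloropropyl member's barrier by -5.6 kcal/mol and the 3,3,3-trifluoropropyl member's by -3.7 kcal/mol; the gap between the two, counted as the 3,3,3-trifluoropropyl member's barrier less the 3-chloropropyl member's, changes from -4.4 kcal/mol to -2.5 kcal/mol, by 1.9 kcal/mol.

Taking the counted pairs of the class together, 65 pairs of 82 reactions, a gap moves by 0.9 kcal/mol in the median where a barrier moves by 4.5 kcal/mol (sizes alone), and by 1.5 kcal/mol or less in eight pairs of ten; 57 of the pairs have a gap that is called in electronic energy: in free energy the order is kept in 46 of these, turned round in none and too close to call in 11; the class's count takes in this pair too.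

For a further pair of this class, the gap in electronic energy stands for the gap in free energy, give or take 1.5 kcal/mol in eight cases of ten; the barriers themselves move at least twice as far: 4.5 kcal/mol in the median against 0.9 kcal/mol; none of these numbers says how accurate the harmonic treatment is.

Here the gap moves by 1.9 kcal/mol, which is beyond the allowance of 1.5 kcal/mol; the pair's order holds: the 3,3,3-trifluoropropyl member has the lower barrier in electronic energy and in free energy.

How often such an estimate holds was counted on some computed cases of the class; for further cases it may hold less often.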